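`C/[N+:6]([CH2-:5])=[CH:4]\C#N.N#CC[CH:9]=[CH2:1]`

Of the bonds C4-C9, C5-C1 and C9-C1, which are made, which are broken, and what becomes of the two molecules in the step `C/[N+:6]([CH2-:5])=[CH:4]\C#N.N#CC[CH:9]=[CH2:1]>>C[N:6]1[CH2:5][CH2:1][C@@H:9](CC#N)[C@H:4]1C#N`?

As drawn, from left to right, this step is a 1,3-dipolar cycloaddition of an azomethine ylide to an alkene.

Two bonds are made, C4-C9 and C5-C1, and the drawing marks none as broken. The dipole is `[CH2-:5]/[N+:6](C)=[CH:4]/C#N`, a neutral molecule with formal charges of opposite sign on neighbouring atoms: N6 carries the positive charge, and C5, a methylene end, carries the negative one. A methyl group stands on N6. C4, the other end of the dipole, carries a cyano group, and its double bond to N6 is a single bond in the product. The alkene is `[CH2:1]=[CH:9]CC#N`. Its double bond joins C1, a methylene end, to C9, which carries a cyanomethyl group. C9-C1 drops to a single bond. The product is `C[N:6]1[CH2:5][CH2:1][C@@H:9](CC#N)[C@H:4]1C#N`, one molecule with a saturated five-membered ring of N6, C5, C1, C9 and C4. In that ring, C5-C1 joins the two former methylene ends, and C4-C9 joins the carbon with the cyano group to the carbon with the cyanomethyl group. Both formal charges are gone from the product, and N6 is a neutral amine nitrogen. C4 and C9 are stereocentres as drawn.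

The level is B3LYP-D3(BJ)/def2-SVP in the gas phase, for geometries and harmonic frequencies too; each reaction energy is the difference between the separate, relaxed molecules of the two sides: what the product side has, less what the reactant side has; in this class two molecules become one. This step has an electronic reaction energy of -58.6 kcal/mol; with zero-point energy it stands at -53.4 kcal/mol: a correction of +5.2 kcal/mol. The correction is a change in zero-point energy, the energy that every vibration keeps even at absolute zero: two molecules end as one, so free motion has turned into further vibrations, and the product side holds more zero-point energy. Over 22,029 computed steps of every class in which two molecules become one (up to 28 non-hydrogen atoms), around a median of +4.5 kcal/mol, four in five of the corrections lie from +3.4 kcal/mol to +5.6 kcal/mol; a step of an unknown class can go by this: add 4.5 kcal/mol to its electronic reaction energy, give or take 1.1 kcal/mol. That count is mostly of cycloadditions, though, and a whole class of any kind can lie outside its margin. Set apart as this class, 449 counted steps show a median correction of +5.2 kcal/mol, with +4.6 kcal/mol to +6.3 kcal/mol for four in five; this step's own correction lies inside that range. The reaction energy with zero-point energy of a further step of this class is estimated by its electronic reaction energy plus 5.2 kcal/mol, the margin being 1.1 kcal/mol, as far as that range reaches from the median; a margin here is on the correction alone, not on the reaction energy's own accuracy. On this step, by the count of molecules alone, -58.6 kcal/mol plus 4.5 kcal/mol gives -54.1 kcal/mol, 0.7 kcal/mol from the computed -53.4 kcal/mol: inside the count's margin of 1.1 kcal/mol. The class's rule on this step: -58.6 kcal/mol plus 5.2 kcal/mol gives -53.4 kcal/mol, which is the computed value to the tenth; on this step the class's rule is the closer of the two.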